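`C=[C:2](C)[C:1](=O)[O:3][C:7](C)=O`

Start with what you can read off the drawing. C2 is an alkene carbon: it carries a methyl group and a methylene end. Its third neighbour is C1, a carbonyl carbon. C1 is linked through O3 to C7, and C7 carries a methyl group and a carbonyl oxygen of its own. O3 therefore sits between two carbonyl carbons. Here is the reaction as drawn: `C=[C:2](C)[C:1](=O)[O:3][C:7](C)=O>>C=[C:2](C)[C:7](C)=O.O=[C:1]=[O:3]`.

What changes? Compare the two sides atom by atom. On the right, C7 stands on C2, with its methyl group and its carbonyl oxygen still in place. C1 and O3 have left as carbon dioxide, and C1 has kept its own carbonyl oxygen. Now count the bonds: C7-C2 forms, C1-C2 breaks, C7-O3 breaks, and C1-O3 rises to a double bond. The reacting atoms C2, C1, O3 and C7 form a ring of four atoms at the transition state.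

What would you say from these structures alone, with no calculation at hand? The forecaster reasoned that a four-center shift would be costly. It reasoned that the bonds being made and broken would sit at angles far from those the orbitals prefer. The forecaster thought that nothing in this molecule would relieve that cost. It concluded that the payoff from releasing carbon dioxide would arrive only once C1-C2 was largely broken.

And the sequence? C7 should move toward C2 at the outset, since the forecaster pictured that alkene carbon as electron-rich. The forecaster assumed that C7-O3 would stretch in concert with that approach. The forecaster judged C1-C2 to be a strong bond that would lengthen decisively only once C7 was nearly attached. The forecaster concluded that C7-C2 would lead and C1-C2 would trail. The transition state should sit midway in the progress of the bond changes. The path should show two phases, with bond making coming ahead of the expulsion of carbon dioxide.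

Now turn to the calculation and follow the path from the reactant end. Unless something else is named, an energy here is an electronic energy at B3LYP-D3(BJ)/def2-SVP in the gas phase, and a barrier is counted from the minimum at the reactant end of the path. Bond orders are Wiberg bond orders in the IAO basis and charges are IAO charges. Keep your eye on three bonds: C7-C2, C1-C2 and C7-O3. Where do these three stand near the start? 1% into the stretch of the path in which the bonds change, the electronic energy at B3LYP-D3(BJ)/def2-SVP in the gas phase stands at 14.3 kcal/mol above the minimum at the reactant end of the path; C7-C2 is 2.48 Å long (bond order 0.03), C1-C2 is 1.50 Å long (0.95), C7-O3 is 1.43 Å long (0.89).

Now look again at the gap between C7 and C2, and at the two bonds that must break, this time in the middle of the stretch. 50% into that stretch the energy stands at 55.7 kcal/mol; C7-C2 is 1.97 Å long (bond order 0.34), C1-C2 is 1.65 Å long (0.75), C7-O3 is 1.91 Å long (0.39). The point at 50% of that stretch is not the path's end: its energy stands 64.1 kcal/mol above the minimum at the product end of the path. The step as a whole has a reaction energy in electronic energy between the minima at the two ends of the path at B3LYP-D3(BJ)/def2-SVP in the gas phase that comes to -8.4 kcal/mol.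

Where on the path does the summit lie? The transition state comes at 58% of the stretch of the path in which the bonds change. That summit carries a 58.5 kcal/mol barrier in electronic energy above the minimum at the reactant end of the path at B3LYP-D3(BJ)/def2-SVP in the gas phase. Right beside it stands a 63.0 kcal/mol barrier in electronic energy above the minimum at the reactant end of the path at ωB97M-V/def2-TZVP//B3LYP-D3(BJ)/def2-SVP in the gas phase. The blind forecast of 52.0 kcal/mol for the barrier in electronic energy above the minimum at the reactant end of the path at B3LYP-D3(BJ)/def2-SVP in the gas phase came out 6.5 kcal/mol too low. On its place along the path, the blind forecast that the transition state would be central holds: judged by how far the bond changes have come, the transition state is central.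

Do the bonds change together or one after the other? Take them one at a time. C7-O3 is half changed at 42% of the stretch of the path in which the bonds change; C7-C2 is half changed at 59% of that stretch; C1-C2 is half changed at 63% of that stretch. At the transition state, C1-C2 is less advanced than C7-O3. The blind forecast that C7-C2 would change before C1-C2 along the path stays open: the calculation does not settle it.

And the shape of the whole path? The forecast that the path would run in two stages does not hold: the path runs in one stage.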